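`c1ccc([N+:8](=[CH2:5])[O-:1])cc1.N#CC[C:6]#[CH:2]>>N#CC[C:6]1=[CH:2][O:1][N:8](c2ccccc2)[CH2:5]1`

`C1CC1[N+:8](=[CH2:5])[O-:1].N#CC[C:6]#[CH:2]>>N#CC[C:6]1=[CH:2][O:1][N:8](C2CC2)[CH2:5]1`

Read from left to right, both reactions drawn here are of one class: each is a 1,3-dipolar cycloaddition of a nitrone to an alkyne.

In both the phenyl member and the cyclopropyl member the alkyne is one and the same molecule, `[CH:2]#[C:6]CC#N`: its terminal carbon is C2, and its inner carbon C6 carries a methylene that bears a cyano group. Both nitrones also share their reacting core: a methylene end, C5, is double-bonded to the formally cationic N8, which also carries the formally anionic O1. Two bonds form, in the same way in both members: C5-C6 joins the methylene end of the nitrone to the inner alkyne carbon, and O1-C2 joins the oxygen to the terminal alkyne carbon. No bond is drawn as breaking. C5-N8 drops to a single bond, and C6-C2, a triple bond in the alkyne, stands as a double bond in the product. One group is changed: N8 carries a phenyl group in the phenyl member and a cyclopropyl group in the cyclopropyl member. N8 takes on no new bond itself, and it is bonded directly to C5 and O1, the two nitrone atoms that do. The products, `N#CC[C:6]1=[CH:2][O:1][N:8](c2ccccc2)[CH2:5]1` and `N#CC[C:6]1=[CH:2][O:1][N:8](C2CC2)[CH2:5]1`, are uncharged five-membered rings of O1, N8, C5, C6 and C2, with the changed group on N8 and the cyano-bearing methylene on C6.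

At 1.0 kcal/mol or less a gap counts as too close to call; every barrier below is computed at B3LYP-D3(BJ)/def2-SVP in the gas phase; no structure is optimised anew for the other kind of energy: geometries and harmonic frequencies are those of B3LYP-D3(BJ)/def2-SVP; the two barriers have the same kind of zero: the separated molecules; for the free energies every molecule counts as an ideal gas at 1 atm and 298.15 K; from two separated molecules a barrier in free energy also counts the free motion that is lost when the two move as one at the saddle point, which the electronic energy leaves out. For the phenyl member the barrier in electronic energy is 3.8 kcal/mol, for the cyclopropyl member it is 7.5 kcal/mol; the phenyl member's is the lower by 3.7 kcal/mol. In free energy one finds a barrier of 16.9 kcal/mol for the phenyl member and of 20.7 kcal/mol for the cyclopropyl member, a gap of 3.8 kcal/mol with the phenyl member as the lower. The barriers move by +13.1 kcal/mol for the phenyl member and by +13.2 kcal/mol for the cyclopropyl member between electronic energy and free energy; taken as the cyclopropyl member's barrier less the phenyl member's, the gap is +3.7 kcal/mol in electronic energy and +3.8 kcal/mol in free energy, a move of 0.1 kcal/mol. Among 264 counted pairs that 272 reactions of the class form, the same change of the kind of energy moves a barrier by 13.4 kcal/mol in the median and a pair's gap by 0.5 kcal/mol, sizes without sign; eight of ten gaps move by 0.9 kcal/mol or less; where the gap is called in electronic energy, in 181 pairs, the order holds in free energy in 162, turns in none and is too close to call in 19; this pair is among those counted. Where a further pair of the class comes in, what the gap is in electronic energy serves as the estimate in free energy, and eight of ten stay within 0.9 kcal/mol of that; a single barrier is another matter: its median move, 13.4 kcal/mol, is at least twice the gap's, 0.5 kcal/mol; how true the harmonic treatment is lies outside these numbers. With 0.1 kcal/mol, the move of this pair's gap lies within the allowance of 0.9 kcal/mol; and the order stands: the lower barrier is the phenyl member's in electronic energy and in free energy.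

How often such an estimate holds was counted on some computed cases of the class; for further cases it may hold less often.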